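Note to self: start with what hangs on the atoms that react in `C[N+:7](=[CH2:8])[N-:3]C(=O)c1ccccc1.FC(F)(F)[C:5]#[CH:1]>>C[N:7]1[CH2:8][C:5](C(F)(F)F)=[CH:1][N:3]1C(=O)c1ccccc1`. N7 carries a methyl group and the formal plus charge, and it is double-bonded to C8, a methylene end with two hydrogens. Its neighbour N3 carries the formal minus charge and a benzoyl group, with the carbonyl carbon bonded straight to N3. On the other molecule, C5 bears the trifluoromethyl group, C1 bears one hydrogen, and a triple bond joins these two carbons. The step drawn here, read from left to right, is a 1,3-dipolar cycloaddition of an azomethine imine to an alkyne.

Two bonds form. C8-C5 ties the methylene end to the carbon bearing the trifluoromethyl group, and N3-C1 ties the benzoylated nitrogen to the hydrogen-bearing carbon of the alkyne. C8-N7 drops to a single bond, which leaves N7 with three single bonds: to its methyl carbon, to C8 and to N3. C5-C1 drops from a triple to a double bond. N3 now has three neighbours as well: N7, C1 and the carbonyl carbon. Neither nitrogen has a formal charge in the product. The product is a five-membered ring, running N7, C8, C5, C1, N3 and back to N7, with the two nitrogens adjacent.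

Every structure stays as optimised in the gas phase; a solvent model changes the energy alone; the barriers told here are electronic energies, all at B3LYP-D3(BJ)/def2-SVP; each barrier stands above the separated molecules. In a conductor-like polarizable continuum model of acetonitrile this step's barrier is 5.3 kcal/mol; in the SMD (solvation model based on density) continuum model of acetonitrile it is 4.3 kcal/mol, and the shift is -1.0 kcal/mol. In the class as counted, 207 steps, the median shift of the barrier is -0.7 kcal/mol; eight of ten lie between -1.3 kcal/mol and -0.3 kcal/mol; this step belongs to those counted and lies within that span. Where a further step of this class comes in, take 0.7 kcal/mol off the value in the conductor-like model of acetonitrile, and the result estimates that step's barrier in the SMD model of acetonitrile; the margin that goes with the estimate is 0.6 kcal/mol, the farthest that the span runs from its median; the margin takes up the spread of the shift: how near a continuum model comes to a real solvent is another matter; at 0.6 kcal/mol the margin is over half of the median's 0.7 kcal/mol: the rule says which way the barrier shifts rather than how far. Carried out on this step, the rule gives 5.3 kcal/mol less 0.7 kcal/mol, that is 4.6 kcal/mol, while the SMD model of acetonitrile gives 4.3 kcal/mol, a distance of 0.3 kcal/mol, inside the margin; without the 0.7 kcal/mol of the rule the gap is 1.0 kcal/mol.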